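In the reaction as drawn, `C[C:4]#[N+:5][N-:9][C:2]1=[C:10]([CH3:6])CCCC1>>C/[CH:4]=[N:5]/[N:9]=[C:2]1/CCCC[C:10]1=[CH2:6]`, the nitrile carbon C4 carries a methyl group and is triply bonded to N5, which bears a positive formal charge. N9 bears the negative formal charge and is attached to C2 of a six-membered ring of carbon atoms. C2 is double-bonded to C10, and C10 carries a methyl group whose carbon is C6. H6 is one of the hydrogens of that methyl group. Comparing the two sides, H6-C6 breaks and H6-C4 forms; C6-C10 rises to a double bond, C2-N9 rises to a double bond, C4-N5 drops to a double bond, and C10-C2 drops to a single bond.

As drawn, from left to right, this step is a [1,6] shift of hydrogen from a methyl group, cis to the dipole on the far carbon of the vinyl group, to the nitrile carbon of an N-vinyl nitrile imine, giving an azine.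

This shift is one of two rival steps of this nitrile imine, and this calculation does not show it to beat the other, ring closure to a 4H-pyrazole.

The saddle point for this shift and the minima on both sides were optimised at B3LYP-D3(BJ)/def2-SVP, and each further level is a single point on those geometries. How high is that saddle point at the geometry's own level? What does each further level do to the number? And what does the dispersion term contribute? Energies are given in electronic energy at B3LYP-D3(BJ)/def2-SVP in the gas phase and a barrier is counted from the reactant at its lowest located minimum, unless something else is named.

Take the dispersion term first: at B3LYP-D3(BJ)/def2-SVP, in electronic energy, the D3(BJ) dispersion term lowers the barrier, counted from the reactant at its lowest located minimum, by 1.8 kcal/mol. A change of basis set alone comes next: with B3LYP-D3(BJ)/def2-SVP as the reference, B3LYP-D3(BJ)/6-31G(d)//B3LYP-D3(BJ)/def2-SVP moves the barrier, counted from the reactant at its lowest located minimum, by no more than 0.8 kcal/mol, in electronic energy in the gas phase: the two values count as about the same. With both functional and basis set changed, with B3LYP-D3(BJ)/def2-SVP as the reference, ωB97M-V/def2-TZVP//B3LYP-D3(BJ)/def2-SVP gives a barrier, counted from the reactant at its lowest located minimum, that is 1.3 kcal/mol higher, in electronic energy in the gas phase. A third functional, on the basis set of the reference, gives the next case: with B3LYP-D3(BJ)/def2-SVP as the reference, ωB97X-D/def2-SVP//B3LYP-D3(BJ)/def2-SVP moves the barrier, counted from the reactant at its lowest located minimum, by no more than 0.7 kcal/mol, in electronic energy in the gas phase: the two values count as about the same. That functional also appears with a change of basis set: with B3LYP-D3(BJ)/def2-SVP as the reference, ωB97X-D/def2-TZVP//B3LYP-D3(BJ)/def2-SVP gives a barrier, counted from the reactant at its lowest located minimum, that is 1.2 kcal/mol higher, in electronic energy in the gas phase.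

As for the height of the saddle point itself, the barrier in electronic energy above the reactant at its lowest located minimum in the gas phase, always with the saddle point and the minima on both sides as optimised at B3LYP-D3(BJ)/def2-SVP, comes to 25.0 kcal/mol at B3LYP-D3(BJ)/def2-SVP, 26.8 kcal/mol at B3LYP/def2-SVP, 24.2 kcal/mol at B3LYP-D3(BJ)/6-31G(d), 26.3 kcal/mol at ωB97M-V/def2-TZVP, 25.7 kcal/mol at ωB97X-D/def2-SVP and 26.2 kcal/mol at ωB97X-D/def2-TZVP.

One last question concerns the whole step: where does the azine lie against the nitrile imine? The step carries a -18.0 kcal/mol reaction energy between the reactant and the product, each at its lowest located minimum, in electronic energy at B3LYP-D3(BJ)/def2-SVP in the gas phase. Beside it stand a -17.3 kcal/mol reaction energy between the reactant and the product, each at its lowest located minimum, in electronic energy at B3LYP/def2-SVP//B3LYP-D3(BJ)/def2-SVP in the gas phase and a -20.6 kcal/mol reaction energy between the reactant and the product, each at its lowest located minimum, in electronic energy at B3LYP-D3(BJ)/6-31G(d)//B3LYP-D3(BJ)/def2-SVP in the gas phase. Next comes a -26.1 kcal/mol reaction energy between the reactant and the product, each at its lowest located minimum, in electronic energy at ωB97M-V/def2-TZVP//B3LYP-D3(BJ)/def2-SVP in the gas phase. Then come a -20.8 kcal/mol reaction energy between the reactant and the product, each at its lowest located minimum, in electronic energy at ωB97X-D/def2-SVP//B3LYP-D3(BJ)/def2-SVP in the gas phase and a -22.9 kcal/mol reaction energy between the reactant and the product, each at its lowest located minimum, in electronic energy at ωB97X-D/def2-TZVP//B3LYP-D3(BJ)/def2-SVP in the gas phase.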